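How far along its path does the saddle point of this reaction lie, and how does that position stand beside the reaction energy and beside the other steps of its class?

Read off the drawing of the reaction, `N#C[C:5]1=[C:3](c2ccc(Cl)cc2)[C@H:9]2O[C@@H:1]1[CH:7]=[CH:4]2>>N#C[c:5]1[c:3](-c2ccc(Cl)cc2)[cH:9]o[cH:1]1.[CH:4]#[CH:7]`, a cyano group sits on C5 and a para-chlorophenyl group sits on C3. These two carbons are joined by the double bond C3-C5 of the reactant, and neither of them carries hydrogen. C3 is also bonded to C9 and C5 to C1, so each substituted carbon stands next to one bridgehead carbon: the para-chlorophenyl group next to C9, the cyano group next to C1. C9 and C1 each carry one hydrogen and are linked through the bridging oxygen. C4 and C7 carry one hydrogen each and are joined by a drawn double bond.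

The step drawn here, read from left to right, is a retro-Diels-Alder loss of an alkyne from a 7-oxanorbornadiene to a furan.

The reactant is bicyclic: a six-membered carbon ring of C1, C5, C3, C9, C4 and C7 is spanned by an oxygen atom between C1 and C9. Two bonds break: C9-C4 breaks and C1-C7 breaks. Nothing joins atoms that were apart in the reactant. The two breaks take C4 and C7 out of the bicycle as one molecule, acetylene, each carbon with its hydrogen. C7-C4, drawn double in the reactant, is the triple bond of that alkyne.

What remains is the other product, the furan, a five-membered ring of C1, C5, C3, C9 and the oxygen atom. C9 keeps its bonds to C3 and the oxygen, and C1 keeps its bonds to C5 and the oxygen. C9-C3 rises to a double bond and C5-C1 rises to a double bond, while C3-C5 drops to a single bond. The cyano group stays on C5 and the para-chlorophenyl group stays on C3, so the furan bears them on neighbouring carbons, and C9 and C1, each with its hydrogen, are the two carbons bonded to oxygen. One molecule gives two, and every atom of the reactant ends up in one of them.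

Counted from the minimum at the reactant end of the path, the energies are electronic, at B3LYP-D3(BJ)/def2-SVP in the gas phase; how far a bond has come is measured by the share made of its change in Wiberg bond order from end to end of the path. The step has a barrier of 40.0 kcal/mol and a reaction energy of +13.7 kcal/mol. The saddle point in numbers: C9-C4 2.19 Å (bond order 0.37) and C1-C7 2.14 Å (bond order 0.40). The 181 steps of its class, computed alike, have a median of 60% for how far the two breaking bonds have come at the saddle point, and eight of ten lie between 59% and 63%; here it is 61% on the mean: this step lies inside that span. Cut in two at their median reaction energy, +11.1 kcal/mol, these steps stand so: the less uphill half has its saddle points at a median of 60%, the other half at 61%: within a point of each other: in this class the two halves do not part; this step is of the more uphill half. From class to class: of the 116 classes computed alike, the third whose median reaction energies are the most downhill (-107.7 kcal/mol to -31.9 kcal/mol) has its classes' saddle points at a median of 27%, the middle third 40%, the third at the uphill end (-6.0 kcal/mol to +37.8 kcal/mol) 51%; this step's class, at +11.1 kcal/mol, is of the last third; for related steps textbooks know this direction, the more downhill the earlier the saddle point, as the Hammond postulate. In this step's class the bonds have come within 3 points of the class's median in eight of ten or more of the steps: so much to allow for on a next step of the class.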